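`C[C:5](C)=[S+:8][O-:1].C[C:9]#[C:6]c1ncco1`

Two bonds have to form, C5-C9 and O1-C6. In the same step C5-S8 drops to a single bond and the triple bond C9-C6 becomes a double bond. These demands fall on `C[C:5](C)=[S+:8][O-:1]`, which meets `C[C:9]#[C:6]c1ncco1` in the oxazol-2-yl member and `C[C:9]#[C:6]C(F)(F)F` in the trifluoromethyl member. The two reactions differ in one group, and that group stands on C6, an atom that gains a bond to O1. C9, at the other end of the triple bond, carries a methyl group in both.

Two things need to be known. Does the swap alter the barrier, and in which direction? And what happens at the transition state to O1-C6, the new bond on the atom with the group, and to C5-C9, the new bond one atom further off?

A barrier needs a convention: unless something else is named, an energy here is an electronic energy at ωB97M-V/def2-TZVP on geometries from B3LYP-D3(BJ)/def2-SVP in the gas phase, and a barrier is counted from the complex of the two partners. For this swap on C6, the calculation finds that going from the trifluoromethyl member to the oxazol-2-yl member raises the barrier in electronic energy above the complex of the two partners at ωB97M-V/def2-TZVP//B3LYP-D3(BJ)/def2-SVP in the gas phase by 4.3 kcal/mol, from 27.7 kcal/mol to 32.0 kcal/mol.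

A barrier is one number, and the bonds need their own look. In both members the reacting atoms form a ring of five atoms at the transition state. Each bond has to be checked by itself, and that takes a measure: the bond orders are of Wiberg's kind, in the IAO basis, at B3LYP-D3(BJ)/def2-SVP.

The changed group stands on C6. The next bond to ask about is O1-C6. How much of its change has it made at the saddle point? The share of its change in bond order that O1-C6 has made at the transition state of the trifluoromethyl member, 31%, is larger than that at the transition state of the oxazol-2-yl member, 22%. Does C5-C9, away from the group, keep pace? The share of its change in bond order that C5-C9 has made at the transition state of the oxazol-2-yl member, 40%, is larger than that at the transition state of the trifluoromethyl member, 30%. Inside the oxazol-2-yl member alone, at the transition state of the oxazol-2-yl member, C5-C9 is further along than O1-C6.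

Have the two members come equally far overall, then? The mean share of their change in bond order that the two forming bonds have made at the transition state of the trifluoromethyl member, 31%, and that at the transition state of the oxazol-2-yl member, 31%, are about the same. How evenly do the two new bonds change? The synchronicity at the transition state of the trifluoromethyl member, 0.98, is larger than that at the transition state of the oxazol-2-yl member, 0.72. Where on the path does the saddle point stand? The transition state is early in both members. And where does the step end? The reaction energy in electronic energy between the minima at the two ends of the path at ωB97M-V/def2-TZVP//B3LYP-D3(BJ)/def2-SVP in the gas phase for the oxazol-2-yl member, -40.7 kcal/mol, is higher than that for the trifluoromethyl member, -42.8 kcal/mol.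

One check remains, on the energies of the geometry optimisation itself. With those, the oxazol-2-yl member has a 25.2 kcal/mol barrier in electronic energy above the complex of the two partners at B3LYP-D3(BJ)/def2-SVP in the gas phase for the oxazol-2-yl member. The trifluoromethyl member has a 20.7 kcal/mol barrier in electronic energy above the complex of the two partners at B3LYP-D3(BJ)/def2-SVP in the gas phase for the trifluoromethyl member.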